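The methoxy member: `CO[C:2]1=[CH:1][CH:7]=[CH:3][C@@H:8]1[SiH3:6]>>CO[C:2]1([SiH3:6])[CH:1]=[CH:7][CH:3]=[CH:8]1`. The 4-cyanophenyl member: `N#Cc1ccc([C:2]2=[CH:1][CH:7]=[CH:3][C@@H:8]2[SiH3:6])cc1>>N#Cc1ccc([C:2]2([SiH3:6])[CH:1]=[CH:7][CH:3]=[CH:8]2)cc1`. As drawn, from left to right, either reaction is a [1,5]-sigmatropic shift of a silyl group around a cyclopentadiene ring.

Both reactions start from a cyclopentadiene, a five-membered carbon ring with two double bonds, and in both a silyl group stands on the one saturated ring carbon. That carbon is C8, which also bears a hydrogen; going round the ring from it, the atoms are C2, C1, C7 and C3, and C3 is bonded back to C8. In the reactants the double bonds lie between C2 and C1 and between C7 and C3. The bond Si6-C2 forms and the bond Si6-C8 breaks in the same step, so silicon passes from C8 to the adjacent ring carbon C2. C2-C1 drops to a single bond, C7-C3 drops to a single bond, C1-C7 rises to a double bond and C8-C3 rises to a double bond. The one group that differs stands on C2: in the methoxy member a methoxy group, joined through its oxygen; in the 4-cyanophenyl member a benzene ring, joined through one ring carbon, with a cyano group para to that link. This group sits directly on the atom that receives silicon and next to C8, the atom that gives it up. The products are again cyclopentadienes, with C2 as the saturated ring carbon, bearing the silyl group and the methoxy or 4-cyanophenyl group; C8 keeps its hydrogen.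

The energies in both media rest on the geometries optimised in the gas phase; at 1.0 kcal/mol or less a gap counts as too close to call; a barrier means, for both members, the height above the reactant at its lowest located minimum; the kind of energy and the level stay the same throughout: electronic energy, at B3LYP-D3(BJ)/def2-SVP. The methoxy member comes to a barrier of 20.9 kcal/mol in the gas phase, the 4-cyanophenyl member to one of 17.4 kcal/mol; between the two lies a gap of 3.5 kcal/mol, the 4-cyanophenyl member being the lower. In a conductor-like polarizable continuum model of acetonitrile, the methoxy member has a barrier of 20.9 kcal/mol and the 4-cyanophenyl member one of 17.5 kcal/mol: the 4-cyanophenyl member has the lower barrier, by 3.4 kcal/mol. Going from the gas phase to the conductor-like model of acetonitrile, the barrier of the methoxy member moves by 0.0 kcal/mol, that of the 4-cyanophenyl member by +0.1 kcal/mol; the 4-cyanophenyl member's barrier less the methoxy member's makes a gap of -3.5 kcal/mol before the change and of -3.4 kcal/mol after, a move of 0.1 kcal/mol. With 132 pairs of 107 reactions of this class counted, barriers move by 0.1 kcal/mol in the median, gaps by 0.2 kcal/mol, each taken without its sign; in eight of ten pairs the gap moves by 0.5 kcal/mol at most; counted over the 98 pairs whose gap is called in the gas phase: the same order in the conductor-like model of acetonitrile in 95, the other order in none, too close to call in 3; the count takes in this pair too. If a further pair of this class is in question, the gap in the gas phase carries over to the conductor-like model of acetonitrile as it is, within 0.5 kcal/mol in eight cases of ten; the barriers themselves move no further in this class: 0.1 kcal/mol in the median against 0.2 kcal/mol; what is counted is what the change of medium does to a pair's gap, not the error of the continuum model. This pair's gap moves by 0.1 kcal/mol, within the allowance of 0.5 kcal/mol; the 4-cyanophenyl member has the lower barrier in the gas phase and in the conductor-like model of acetonitrile alike: the order holds.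

How often such an estimate holds was counted on some computed cases of the class; for further cases it may hold less often.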